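What could the forecaster see? It had the two structures, the bonds that change, the level, the medium and the question. What could it not see? It had no number from the calculation: no energy, no length, no bond order. You start from the same place, so look at the drawing with the same eyes. Here is the reaction as drawn: `C1CC([NH2+:9][BH3-:1])C1.C1CC1[CH:3]=[O:5]>>C1CC([NH:9][BH2:1])C1.C1CC1[CH2:3][OH:5]`. As drawn, from left to right, this step is a transfer of two hydrogens from an amine borane to a carbonyl group. Partner A is `[BH3-:1][NH2+:9]C1CCC1`, which bears B1, N9, H1 and H9, and partner B is `[O:5]=[CH:3]C1CC1`, which bears C3 and O5.

What can you read off these structures? In partner A, B1 and N9 are bonded to each other. B1 carries a formal negative charge and N9 a formal positive one. H1 is bonded to B1, and H9 is bonded to N9. In partner B, C3 and O5 are joined by a double bond. Partner A carries a four-membered carbon ring, and partner B carries a three-membered one. Which bonds must change? Two bonds form, H1-C3 and H9-O5, and two break, B1-H1 and H9-N9. The drawing also shows that C3-O5 drops to a single bond.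

So what did the forecaster make of this? It pictured both hydrogens moving in a single event. It reasoned that the formal negative charge on B1 should make H1 hydridic and that the formal positive charge on N9 should make H9 acidic. The forecaster thought B1-H1 weak and polarized toward hydrogen, and it expected that bond to be stretched considerably at the transition state. The forecaster expected H9-N9 to lengthen only modestly. The proton should still be essentially on N9 at that point. The forecaster judged both ring substituents mild. The cyclopropyl group was thought to donate into the carbonyl group. That donation should make C3 a little less electrophilic and should raise the barrier a little. The forecaster guessed a value for the barrier above the complex of the two partners. It guessed a length for each of the two stretched bonds as well. It judged the transition state central overall.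

Now to the calculation, and to the energies. Here the level is ωB97M-V/def2-TZVP//B3LYP-D3(BJ)/def2-SVP in the gas phase, energies are told in electronic energy and a barrier is measured from the complex of the two partners, save where something else is named. Take the two ends of the path to begin with: the calculation arrives at a reaction energy that comes to -12.2 kcal/mol in electronic energy between the minima at the two ends of the path at ωB97M-V/def2-TZVP//B3LYP-D3(BJ)/def2-SVP in the gas phase. And how high is the pass between them? Keeping the structures of the saddle point and of the minima on both sides as B3LYP-D3(BJ)/def2-SVP gave them, the barrier in electronic energy above the complex of the two partners in the gas phase is 14.7 kcal/mol at B3LYP-D3(BJ)/def2-SVP, 16.3 kcal/mol at B3LYP-D3(BJ)/def2-TZVP, 16.3 kcal/mol at M06-2X/6-311+G(d,p), 15.8 kcal/mol at ωB97X-D/def2-SVP and 18.5 kcal/mol at ωB97M-V/def2-TZVP. The blind forecast of 22.0 kcal/mol for the barrier in electronic energy above the complex of the two partners at ωB97M-V/def2-TZVP//B3LYP-D3(BJ)/def2-SVP in the gas phase turned out 3.5 kcal/mol too high.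

What does reaching the saddle point cost each partner? The electronic distortion energy of partner B at B3LYP-D3(BJ)/def2-SVP in the gas phase, 17.9 kcal/mol, is smaller than that of partner A, 22.9 kcal/mol. Against that stands an electronic interaction energy of -39.1 kcal/mol between the two distorted partners at the transition state at B3LYP-D3(BJ)/def2-SVP in the gas phase.

Turn now to the geometry. The calculation finds a single imaginary frequency of 785i cm-1 at the saddle point, and the path has a single stage. Where does the proton stand? The optimised structures have H9-N9 at 1.03 Å at the reactant end of the path, then H9-N9 at 1.16 Å at the transition state. The forecast of 1.12 Å for H9-N9 turned out 0.04 Å too short, which counts as a hit. And the hydrogen on boron? Here the structures have B1-H1 at 1.23 Å at the reactant end of the path, then B1-H1 at 1.39 Å at the transition state. The forecast of 1.38 Å for B1-H1 turned out 0.01 Å too short, which counts as a hit.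

What about the two bonds that form? The saddle point has H9-O5 at 1.34 Å and H1-C3 at 1.36 Å. The path ends with H9-O5 at 0.97 Å at the product end of the path and H1-C3 at 1.11 Å.

Lengths alone leave one question open, and it needs a definition. Bond orders are Wiberg bond orders in the IAO basis and charges are IAO charges, at B3LYP-D3(BJ)/def2-SVP. How far has each bond come? Begin with the two that break: H9-N9 has made 32% of its change in bond order at the transition state, and B1-H1 has made 50% of its change in bond order. On the other side, H9-O5 has made 33% of its change in bond order, and H1-C3 has made 48% of its change in bond order. On average the four forming and breaking bonds stand at 41% of their change in bond order. And the look of the transition state as a whole? The blind forecast that the transition state would be central holds: the transition state is central.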